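The case brings together two small molecules: a hydroxycarbene, drawn with a formally negative carbon doubly bonded to a formally positive hydroxyl oxygen, and an imidic acid whose central carbon bears a methyl group, a hydroxyl group and an imine nitrogen. The labelled reaction is `[H]/[C-:5]=[O+:3]\[H].C/[C:8](=[N:1]/[H])[OH:6]>>[CH2:5]([OH:6])[OH:3].C[C:8]#[N:1]`. As drawn, C5-H1 and C5-O6 form, while H1-N1 and O6-C8 break, giving methanediol and acetonitrile. Partner A is `[H]/[C-:5]=[O+:3]\[H]`, which bears O3 and C5, and partner B is `[H]/[N:1]=[C:8](/C)[OH:6]`, which bears N1, O6, C8 and H1. Where the path begins and where it ends, the molecules lie side by side in one complex.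

Reactant end of the path, transition state, product end: in that order, the Wiberg orders (IAO basis, at B3LYP-D3(BJ)/def2-SVP) of the bonds that change: C5-H1 0.08, 0.33, 0.93; C5-O6 0.03, 0.54, 0.98; H1-N1 0.83, 0.57, 0.00; O6-C8 1.00, 0.68, 0.00; C5-O3 1.52, 1.21, 0.99; C8-N1 1.91, 2.17, 2.87. The carbene carbon C5 receives both the hydroxyl oxygen O6 and the imine hydrogen H1, and at the transition state C5-O6, which forms, has gone through 53% of its change in bond order, the most among the bonds that form or break, and C5-H1, which forms, through 30%, the least. A synchronicity of 1 would mean that the bonds that form or break (C5-H1, C5-O6, H1-N1 and O6-C8) have all gone through the same share of their change in bond order at the transition state; it is 0.85, and the bonds that only change their order are not counted in it. Both bonds that break, H1-N1 and O6-C8, lie in partner B, and to reach its shape at the transition state partner B needs 26.1 kcal/mol of electronic energy and partner A 3.6 kcal/mol at B3LYP-D3(BJ)/def2-SVP in the gas phase: the larger part of the distortion is partner B's. Across the contacts C5-O6 and C5-H1 the calculation finds an electronic interaction energy of -21.8 kcal/mol between the two distorted partners at the transition state at B3LYP-D3(BJ)/def2-SVP in the gas phase.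

Atom by atom, the IAO charge, at B3LYP-D3(BJ)/def2-SVP, in e at the reactant end of the path, the transition state, the product end: O3 -0.31, -0.43, -0.53; C5 -0.09, -0.08, 0.16; H1 0.24, 0.24, 0.12; N1 -0.47, -0.41, -0.25; C8 0.34, 0.29, 0.15; O6 -0.50, -0.43, -0.55. O3 is the hydroxyl oxygen of the carbene, bonded to C5 and sitting next to C5-O6 and C5-H1, and among the named atoms O3 has become more negative by 0.12 e on the way to the transition state, more than any other. Of the whole shift in charge on the named atoms the larger part lies after the transition state. For the transfer of the hydroxyl group and of H1 to C5, the computed result is a barrier in electronic energy above the separated molecules at ωB97M-V/def2-TZVP//B3LYP-D3(BJ)/def2-SVP in the gas phase that comes to 14.3 kcal/mol.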